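`O=[N+]([O-])/[CH:1]=[CH:3]/[CH:5]=[CH2:2].CN(C)C(=O)C[CH:8]=[O:7]`

Start with the drawing. The nitro group sits on C1 of `O=[N+]([O-])/[CH:1]=[CH:3]/[CH:5]=[CH2:2]`, and C2 at the other end of the chain is a bare methylene end. The partner is the aldehyde `CN(C)C(=O)C[CH:8]=[O:7]`: C8 is its carbonyl carbon, O7 is its oxygen, and the dimethylcarbamoyl group stands on the methylene next to C8. Put the two together and you have the whole step: `O=[N+]([O-])/[CH:1]=[CH:3]/[CH:5]=[CH2:2].CN(C)C(=O)C[CH:8]=[O:7]>>CN(C)C(=O)C[C@H:8]1[CH2:2][CH:5]=[CH:3][C@@H:1]([N+](=O)[O-])[O:7]1`. C2-C8 forms, C1-O7 forms, and a ring closes.

What is changed in the second member? Its aldehyde is `FC[CH:8]=[O:7]`, with fluorine in place of the dimethylcarbamoyl group on that same methylene. The change sits next to C8, on an atom that forms no new bond itself.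

What would you predict from the structures alone? The forecaster reasoned that the nitro group would make the chain the electron-poor partner. It reasoned that anything draining the carbonyl would raise the barrier. The forecaster expected fluorine to pull strongly through the methylene and give nothing back. It expected the pull of the dimethylcarbamoyl group to be softened by its own nitrogen lone pair. The forecaster thought the amide group would also add attractive contact in the transition state. The forecaster concluded that the dimethylcarbamoyl member would have the lower barrier, and it guessed a figure for the gap.

Unless something else is named, barriers are counted from the separated molecules and given in electronic energy, in the gas phase, at ωB97M-V/def2-TZVP//B3LYP-D3(BJ)/def2-SVP. On the order of the two barriers, the blind forecast that the dimethylcarbamoyl member would have the lower barrier holds: the barrier in electronic energy above the separated molecules at ωB97M-V/def2-TZVP//B3LYP-D3(BJ)/def2-SVP in the gas phase for the fluoro member, 24.9 kcal/mol, is higher than that for the dimethylcarbamoyl member, 23.3 kcal/mol. The blind forecast of 2.0 kcal/mol for the gap by which the dimethylcarbamoyl member would lie below the other, both barriers taken in electronic energy above the separated molecules at ωB97M-V/def2-TZVP//B3LYP-D3(BJ)/def2-SVP in the gas phase, came out 0.4 kcal/mol too large, which counts as a hit.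

And the two members side by side? The barrier in electronic energy above the separated molecules at ωB97M-V/def2-TZVP//B3LYP-D3(BJ)/def2-SVP in the gas phase of the fluoro member lies 1.6 kcal/mol above that of the dimethylcarbamoyl member.

Now open up the transition states. By bond order is meant the Wiberg bond order in the IAO basis, by charge the IAO charge, at B3LYP-D3(BJ)/def2-SVP. Begin at C8, the carbon beside the change, and ask about C2-C8. C2-C8 at the transition state of the fluoro member, 2.00 Å, is longer than that bond at the transition state of the dimethylcarbamoyl member, 1.96 Å. And the other new bond, C1-O7? At the transition state of the dimethylcarbamoyl member, C1-O7 is less advanced than C2-C8. Across the pair, the two members are about the same in the C1-O7 distance, the charge on C2, the charge on C1 and the charge on C8, all at the transition state.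

Where do the charges part? At the aldehyde oxygen: the charge on O7 at the transition state of the fluoro member, -0.43 e, is more positive than that at the transition state of the dimethylcarbamoyl member, -0.46 e. Along the path, the transition state is central in both members.

Where does the step end? The reaction energy in electronic energy between the separate, relaxed molecules of the two sides at ωB97M-V/def2-TZVP//B3LYP-D3(BJ)/def2-SVP in the gas phase for the dimethylcarbamoyl member, -31.6 kcal/mol, and that for the fluoro member, -31.7 kcal/mol, are about the same.

One more pair of barriers remains for you to set beside the gap: the barrier in electronic energy above the separated molecules at B3LYP-D3(BJ)/def2-SVP in the gas phase for the fluoro member, 19.3 kcal/mol, is higher than that for the dimethylcarbamoyl member, 16.3 kcal/mol.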